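Notes to self on the ring closure `N/[CH:7]=[CH:6]/[CH:9]=[CH:4]/O>>N[C@@H:7]1[C@@H:4](O)[CH:9]=[CH:6]1`. What the forecaster could see: the two drawn structures, the list of bonds that change, the method and the medium. What it could not see: any number from the calculation.

Reading the structures. The reactant `N/[CH:7]=[CH:6]/[CH:9]=[CH:4]/O` is an open chain of four carbons, with the amino group on C7 and the hydroxy group on C4. In the product `N[C@H:7]1[CH:6]=[CH:9][C@@H:4]1O` these two end carbons are joined, so a ring of four atoms closes. C4-C7 forms. C4-C9 drops to a single bond, and C7-C6 drops to a single bond. C9-C6 rises to a double bond. The reacting atoms at the transition state make up that same ring of four.

Now the forecast. The forecaster reasoned that closing a conjugated chain into a four-membered ring should cost energy. It reasoned that the amino and hydroxy groups stabilise the open form through conjugation, and that this help would be lost as C4 and C7 move toward tetrahedral carbons. It mistakenly thought that one end would have to turn its substituent inward at an added cost; in fact both substituents lie outward in the conrotatory closure of this E,E diene to the trans product. On the barrier the forecaster concluded that it should lie above what it took as usual for pericyclic steps of this size. The forecaster argued that an energy-costing closure should have a transition state looking like the ring, and that the end carbons should already be pyramidal there. For the new bond it pictured a distance that would be under a nonbonded contact yet over a finished bond. The forecaster judged the transition state to be late.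

On to the calculation, geometry to begin with. The path runs in one stage. The saddle point shows a C4-C7 distance of 2.10 Å at the transition state, and the cyclobutene minimum shows a C4-C7 distance of 1.60 Å at the product end of the path.

For the electronic side, the charges are IAO charges and the bond orders are of Wiberg's kind, in the IAO basis, at B3LYP-D3(BJ)/def2-SVP. The calculation gives C4-C7 with a bond order of 0.50 at the transition state, and C4-C7 has covered 52% of the way to its product bond order. Around the rest of the ring it gives C4-C9 with a bond order of 1.25, C9-C6 with a bond order of 1.63 and C7-C6 with a bond order of 1.24. The end carbons carry a charge of 0.02 e on C4 and a charge of -0.04 e on C7.

Energies need a convention: what follows is electronic energy at ωB97M-V/def2-TZVP on geometries from B3LYP-D3(BJ)/def2-SVP in the gas phase wherever nothing else is named, with each barrier counted from the minimum at the reactant end of the path. The calculation gives a 33.2 kcal/mol barrier in electronic energy above the minimum at the reactant end of the path at ωB97M-V/def2-TZVP//B3LYP-D3(BJ)/def2-SVP in the gas phase. For the whole step it gives a reaction energy of 13.1 kcal/mol in electronic energy between the minima at the two ends of the path at ωB97M-V/def2-TZVP//B3LYP-D3(BJ)/def2-SVP in the gas phase.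

Verdicts, item by item. On the distance: the blind forecast of 2.15 Å for C4-C7 at the transition state came out 0.05 Å too long, which counts as a hit. On the height: the blind forecast of 40.0 kcal/mol for the barrier in electronic energy above the minimum at the reactant end of the path at ωB97M-V/def2-TZVP//B3LYP-D3(BJ)/def2-SVP in the gas phase came out 6.8 kcal/mol too high. On the place of the saddle point along the path: the blind forecast that the transition state would be late does not hold: this is a central transition state.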